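`CCc1ccc2[nH]cc([C:4](CCC(C)(C)C)=[O:3])c(=O)c2c1.[IrH+:5]<-1<-2<-3<-45(<-[cH]6[cH-]1[cH]2[cH]3[cH]64)<-[NH2:7]CC[N:6]5S(C)(=O)=O`

We begin with the organic partner, a quinolone whose ring carbon beside the ring carbonyl bears the ketone carbon C4, bonded to O3 and to a chain ending in a tert-butyl group, and we draw it here with its iridium hydride: `CCc1ccc2[nH]cc([C:4](CCC(C)(C)C)=[O:3])c(=O)c2c1.[IrH+:5]<-1<-2<-3<-45(<-[cH]6[cH-]1[cH]2[cH]3[cH]64)<-[NH2:7]CC[N:6]5S(C)(=O)=O>>CCc1ccc2[nH]cc([C@@H:4](CCC(C)(C)C)[OH:3])c(=O)c2c1.[Ir+:5]<-1<-2<-3<-45([N:6](CC[NH:7]5)S(=O)(=O)C)<-[cH]5[cH]4[cH]1[cH-]3[cH]52`. At the start Ir5 carries cyclopentadienyl and a mesylated ethylenediamine. We read H5 on Ir5, H7 on N7 and the mesyl group on N6. Energies and coordinates were obtained with OrbMol v2, a neural network potential. The charges drawn on the metal and on its ring cancel, and the complex is neutral. The two molecules form a single complex at the start and at the end. In kind, the step is a transfer of two hydrogens, one from iridium and one from nitrogen, to a carbonyl group. By the drawing, C4-H5 and O3-H7 form while Ir5-H5 and N7-H7 break.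

The forecaster had the drawing, the kind of step, the method and a note on the starting form, and no number. The forecaster pictured a concerted outer-sphere transfer, in which the proton on N7, made more acidic by the mesyl group across the chelate, held O3 by a hydrogen bond and guided the ketone over the metal hydride without the substrate touching iridium. Hydride movement was taken to lead and proton movement to follow, with charge separation in the gas phase favouring a tightly coupled, asynchronous saddle point and H7 still mainly on N7. The plain cyclopentadienyl ring and the sulfonyl group were judged to leave the hydride only fairly nucleophilic, and the electron-rich quinolone and the neopentyl-like chain counted against the ketone, yet the neighbouring ring carbonyl was thought to keep C4 electrophilic, which pointed to a modest barrier from a hydrogen-bonded start. The step was judged slightly uphill, the lost iridium-hydrogen bond and carbonyl double bond being largely repaid by the new carbon-hydrogen and oxygen-hydrogen bonds. The forecaster reasoned that a slightly uphill step suggested a somewhat late saddle point.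

Now we follow H5 along the calculated path. Ir5-H5 moves from 1.59 Å in the starting form to 1.95 Å at the top of the barrier. The guess for Ir5-H5 in the transition structure, 1.76 Å, was 0.19 Å too short. C4-H5 runs from 1.20 Å at the top of the barrier to 1.09 Å in the final form. On C4-H5 in the transition structure the forecaster named 1.50 Å, which is 0.30 Å too long. Then we turn to H7. N7-H7 is 1.02 Å in the starting form and 1.14 Å at the top of the barrier. At the saddle point the hydride lies nearer to carbon than to the metal but still bridges both, and the proton is on the move. No length is given for O3-H7 at the transition state, where the method is less certain. In the final form O3-H7 is 0.98 Å. We finish the geometry with the heavy atoms. At the top of the barrier O3-C4 measures 1.33 Å; it is 1.23 Å in the starting form and 1.42 Å in the final form. At the top of the barrier Ir5-N7 comes to 2.10 Å; it is 2.14 Å in the starting form and 1.95 Å in the final form. The angle Ir5-H5-C4 is 157° at the top of the barrier.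

OrbMol v2 imitates ωB97M-V/def2-TZVPD, and a small network trained at this level on similar steps corrected the electronic energies. Now we write the energies on the board. Energies are gas-phase electronic energy, measured from the starting minimum. We face a climb of 23.9 kcal/mol to the saddle point. Only one starting conformer and arrangement of the partners was followed. The guess for the barrier, 11.0 kcal/mol, turned out 12.9 kcal/mol too low. The step ends 8.7 kcal/mol above its start, which leaves 15.2 kcal/mol for the reverse step. On end minus start the forecaster gave 3.0 kcal/mol, which is 5.7 kcal/mol too low. Zero-point energy is not part of the electronic energies, while a hydrogen moves in this step. Only this one step of the cycle was calculated.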